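Question: how high is the barrier of the following step, and what do the bonds that change look like at the transition state?

The step as drawn is `N[C@@H]1CC=C(C1)C(NOC[CH:2]=[CH2:3])=O.C1([C:4]#[N+:6][O-:7])CCCCC1>>[N:6]1[O:7][C@@H:2](CONC(=O)C2C[C@H](N)CC=2)[CH2:3][C:4]=1C1CCCCC1`. As drawn, the step is a cycloaddition of a nitrile oxide to a terminal alkene. Left of the arrow stand the substrate and the cyclohexyl nitrile oxide. In the substrate, C2 and C3 are the double-bonded carbons of the allyl arm on oxygen, and C3 is the terminal methylene end. In the cyclohexyl nitrile oxide, C4 bears the cyclohexyl ring and is triple-bonded to N6, which is bonded to O7. N6 carries a positive formal charge and O7 a negative one. On the right, C3-C4 and C2-O7 form, C3-C2 becomes a single bond, and C4-N6 is drawn as a double bond. The product bears a new five-membered ring. The ring alkene, the amide and the amine are drawn alike on both sides.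

The forecaster was shown the drawings, the changing bonds, the method and what was asked, and no number. The forecaster expected an early transition state with unequal forming bonds. The forecaster reasoned that C3-C4 should be shorter because C3 would be unhindered and the dipole carbon would carry the larger frontier orbital coefficient. It expected C2-O7 to be longer because C2 would carry the allylic oxymethylene group and the oxygen lone pairs would repel the alkene electrons. The forecaster thought the main cost of the barrier would be bending the nearly linear dipole and distorting the alkene. It expected early orbital interaction to repay part of that cost. The forecaster reasoned that dispersion contact between the cyclohexyl ring and the flexible substrate should lower the barrier compared with small parent systems. It thought weak attraction between the polar dipole and the amide or amine groups might help as well.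

Behind both geometries and energies stands OrbMol v2, which is a neural network potential. The potential was fitted to ωB97M-V/def2-TZVPD. A small network taught on related steps at the potential's target DFT level corrected geometries and energies alike. The scale is gas-phase electronic energy, from the separate molecules. For the height of the step, the calculation finds a 10.1 kcal/mol barrier. The blind guess of 9.0 kcal/mol for the barrier came out 1.1 kcal/mol too low. The step as a whole comes with a reaction energy of -48.7 kcal/mol between the separated, relaxed molecules of the two sides. The barrier belongs to a single starting conformer.

Now the bonds. Bond orders (Wiberg) and charges were computed with GFN2-xTB. At the saddle point the forming bonds show C3-C4 with a bond order of 0.29 in the transition state and C2-O7 with a bond order of 0.20. The same structure has C3-C2 with a bond order of 1.67, C4-N6 with a bond order of 2.11 and N6-O7 with a bond order of 1.35.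

Now the lengths of the new bonds. The product has C3-C4 at 1.51 Å at the path's end and a C2-O7 distance of 1.44 Å at the end of the path. The optimised saddle point shows C3-C4 of length 2.13 Å. The guess of 2.23 Å for C3-C4 came out 0.10 Å too long. The oxygen side of the same structure shows C2-O7 of length 2.27 Å at the transition state. The guess of 2.40 Å for C2-O7 came out 0.13 Å too long.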